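What could the forecaster see, and what was hidden? It could see the reactant `[CH2:7]=[C:5](C)C[C@@H:4](C)[CH:6]=O` and the product `C[C@@H]1C[C@@]1(C)CC=O`, the list of bonds that change, and the name of the method. It saw no length, no bond order, no energy.

The drawn structures already say a good deal. The formyl carbon C6 sits on C4 in the reactant and on C7 in the product. C4-C6 breaks, C6-C7 forms, and C4-C5 forms, which closes the three-membered ring of the product. C5-C7 is drawn double in the reactant and drops to a single bond. At the transition state the reacting atoms C4, C5, C7 and C6 form a ring of four atoms.

From there the forecaster reasoned toward a barrier. It mistakenly argued that the migrating formyl carbon has nothing placed to stabilise a bridging arrangement, though that carbon's own carbonyl π bond can do so. The alkene, in the forecaster's view, offered no help either. The forecaster concluded that such a shift has no easy orbital pathway, so the transition state would carry much diradical character. The breaking bond should then be largely gone, and the new bonds would be only partly made. On the height, the forecaster thought of the cost of homolysing a carbon-carbon bond and expected a very high barrier. The stretched C4-C6 was expected to be the longer of the two distances it named, while the closing C4-C5 should be somewhat shorter. The forecaster judged that breaking and making would both be under way with neither complete. It reasoned that the step should cost only a small amount of energy overall, so the transition state should lie in the middle of the path.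

What has to be known first? The geometry of the saddle point, bond by bond. For the ring closure, the optimised structure has a C4-C5 distance of 2.08 Å at the transition state, against a C4-C5 distance of 1.52 Å at the product end of the path. The blind forecast of 2.05 Å for C4-C5 at the transition state was 0.03 Å too short, which counts as a hit.

How far has the formyl carbon left C4? It starts from a C4-C6 distance of 1.52 Å at the reactant end of the path, and the saddle point shows a C4-C6 distance of 1.93 Å at the transition state. On this distance, the forecast of 2.25 Å for C4-C6 was 0.32 Å too long.

And the bond that receives C6? The calculation finds a C6-C7 distance of 1.67 Å, and C4-C6 at the transition state, 1.93 Å, is longer than C6-C7, 1.67 Å.

Lengths alone do not say how much bonding is present, so a second measure is needed. Here charges are IAO charges and bond orders are Wiberg bond orders in the IAO basis, at B3LYP-D3(BJ)/def2-SVP. By that measure C6-C7 has covered 74% of the way to its product bond order at the transition state, while C4-C6 has covered 42% of the way to its product bond order. The breaking bond is thus less far gone than the forecaster expected, and it trails the new C6-C7 bond. For the ring-closing bond, C4-C5 has covered 25% of the way to its product bond order. The former double bond is left with a bond order of 1.16 for C5-C7. The spread among the bonds is expressed as a synchronicity of 0.71 at the transition state. Does the path pause anywhere? In the calculation the path has a single stage.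

Where on the path does the saddle point then stand? The averaged figure speaks to that: the three forming and breaking bonds have made 47% of their change in bond order on average at the transition state. The blind forecast that the transition state would be central holds: the transition state is central.

One question remains: how high? A convention is needed before any energy is named: energies are given in electronic energy at ωB97M-V/def2-TZVP//B3LYP-D3(BJ)/def2-SVP in the gas phase, unless something else is named, and a barrier is counted from the minimum at the reactant end of the path. The two ends of the path are separated by a 4.5 kcal/mol reaction energy in electronic energy between the minima at the two ends of the path at ωB97M-V/def2-TZVP//B3LYP-D3(BJ)/def2-SVP in the gas phase. The climb to the four-atom ring comes out as a 70.3 kcal/mol barrier in electronic energy above the minimum at the reactant end of the path at ωB97M-V/def2-TZVP//B3LYP-D3(BJ)/def2-SVP in the gas phase. As to the height, the blind forecast of 57.0 kcal/mol for the barrier in electronic energy above the minimum at the reactant end of the path at ωB97M-V/def2-TZVP//B3LYP-D3(BJ)/def2-SVP in the gas phase was 13.3 kcal/mol too low.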